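Bonds to make and break, read off `CC(C)C[CH2:3][C:1][O:4]C>>CC(C)C/[CH:3]=[CH:1]/[O:4]C`: H3-C1 forms, H3-C3 breaks. As drawn, from left to right, this step is a 1,2-shift of hydrogen in a singlet carbene.

Left side, atom by atom. C1 is the carbene carbon: it has two neighbours, O4 and C3, and bears no hydrogen. O4 links C1 to a methyl group, which makes the substituent on C1 a methoxy group. C3 is a methylene carbon, bonded to C1, to H3, to one unnamed hydrogen and to an isobutyl group. That group is a methylene unit attached to a carbon with two methyl groups on it. Neither the isobutyl chain nor the methyl on O4 has a bond on the list of changes. The drawing shows no ring and no formal charge on either side.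

Now the atoms in play. H3 is bonded to C3 on the left and to C1 on the right, and C3 and C1 are direct neighbours on both sides. The unnamed hydrogen on C3 keeps its bond to C3. O4 is attached to C1 by a bond drawn single on both sides, and the drawing shows no change there.

The product is a methyl enol ether. New in it are the H3-C1 bond and the double bond between C3 and C1: C3-C1 rises to a double bond. C1 now bears the former H3 and O4, C3 now bears its unnamed hydrogen and the isobutyl group, and the drawing places O4 and the isobutyl group trans across that double bond.

Both barriers count from the reactant at its lowest located minimum, at B3LYP-D3(BJ)/def2-SVP in the gas phase, with geometries and harmonic frequencies of that level; in this class one molecule passes through the saddle point. The energy that vibrations keep at absolute zero, the zero-point energy, differs between starting point and saddle point: that difference is added. 20.0 kcal/mol in electronic energy, 18.0 kcal/mol with zero-point energy: a correction of -2.0 kcal/mol. Over 117 counted reactions of the class: a median of -2.0 kcal/mol, -2.6 kcal/mol to -1.6 kcal/mol for four in five. A margin of 0.6 kcal/mol around the electronic barrier less 2.0 kcal/mol took in at least four in five of these reactions: keep it for a further reaction. Here: 20.0 kcal/mol less 2.0 kcal/mol leaves 18.0 kcal/mol, against 18.0 kcal/mol computed: 0.0 kcal/mol apart, inside the margin.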